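`C[C:6](=[O:3])[C@@H:4](C1OCCO1)[SiH3:7]>>C/[C:6]([O:3][SiH3:7])=[CH:4]\C1OCCO1`

`C[C:6](=[O:3])[C@@H:4](c1ccncc1)[SiH3:7]>>C/[C:6]([O:3][SiH3:7])=[CH:4]\c1ccncc1`

Each of the two reactions drawn here, read from left to right, is a 1,3-shift of a silyl group from carbon to oxygen.

The single change between the two structures is the group on C4. In the 1,3-dioxolan-2-yl member that group is a saturated five-membered ring with two oxygen atoms, attached through the carbon between them. In the 4-pyridyl member it is a six-membered ring holding one nitrogen atom, attached through the carbon opposite that nitrogen. Everything else is shared. Each reactant is a methyl ketone: C6 bears a methyl group and is double-bonded to O3, and the neighbouring carbon C4 bears one hydrogen, the silyl group through Si7, and the varied group. In both reactions the Si7-O3 bond forms and the Si7-C4 bond breaks, so the silyl group passes from C4 to O3. In the same step C4-C6 rises to a double bond and C6-O3 drops to a single bond. The changed group thus sits directly on an atom that loses a bond, and its own bond to C4 stays intact as drawn. Each product is a silyl enol ether: O3 carries the silyl group, C6 keeps the methyl group, and C4 bears one hydrogen and the varied group.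

The numbers compared are electronic energies in the gas phase; at 1.0 kcal/mol or less a gap counts as too close to call; a barrier means, for both members, the height above the reactant at its lowest located minimum; both levels are asked on one set of geometries, optimised at B3LYP-D3(BJ)/def2-SVP.

The barriers at M06-2X/def2-TZVP are 27.6 kcal/mol for the 1,3-dioxolan-2-yl member and 23.9 kcal/mol for the 4-pyridyl member; between the two lies a gap of 3.7 kcal/mol, the 4-pyridyl member being the lower.

For the 1,3-dioxolan-2-yl member the barrier at ωB97M-V/def2-TZVP is 27.1 kcal/mol, for the 4-pyridyl member it is 23.7 kcal/mol; between the two lies a gap of 3.4 kcal/mol, the 4-pyridyl member being the lower.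

Going from M06-2X/def2-TZVP to ωB97M-V/def2-TZVP, the barrier of the 1,3-dioxolan-2-yl member moves by -0.5 kcal/mol, that of the 4-pyridyl member by -0.2 kcal/mol; the gap, the 4-pyridyl member's barrier less the 1,3-dioxolan-2-yl member's, goes from -3.7 kcal/mol to -3.4 kcal/mol: a move of 0.3 kcal/mol.

With 196 pairs of 185 reactions of this class counted, barriers move by 0.6 kcal/mol in the median, gaps by 0.2 kcal/mol, each taken without its sign; in eight of ten pairs the gap moves by 0.5 kcal/mol at most; where the gap is called at M06-2X/def2-TZVP, in 126 pairs, the order holds at ωB97M-V/def2-TZVP in 118, turns in none and is too close to call in 8; the count holds this pair too.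

For a further pair of this class, the estimate of the gap at ωB97M-V/def2-TZVP is the gap at M06-2X/def2-TZVP, to within 0.5 kcal/mol in eight cases of ten; the barriers themselves move at least twice as far: 0.6 kcal/mol in the median against 0.2 kcal/mol; these numbers are on the change of level alone, not on how true either level is.

For this pair the gap's move is 0.3 kcal/mol: within the 0.5 kcal/mol of eight in ten; the 4-pyridyl member has the lower barrier at M06-2X/def2-TZVP and at ωB97M-V/def2-TZVP alike: the order holds.

How often such an estimate holds was counted on some computed cases of the class; for further cases it may hold less often.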